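Which bonds form and which break? `NC(N)C[CH3:1].O=[C:6]=[O:2]>>NC(N)C[CH2:1][C:6](=O)[OH:2]` is the first reaction. Two bonds form in it, C1-C6 and O2-H1, and one breaks, C1-H1. C6-O2 drops to a single bond. `C[CH:12]=[CH2:9].ON[O:10][CH3:8]>>C[CH:12]([CH2:9][O:10]NO)[CH3:8]` is the second reaction. Two bonds form there too, C12-C8 and C9-O10, and one breaks, C8-O10. C12-C9 drops to a single bond.

Take the starting materials one at a time, the way I read a reagent list. `NC(N)C[CH3:1]` is a chain of three carbons. One end carbon carries two amino groups, the middle carbon is a plain methylene, and the other end is a methyl group, with C1 as its carbon. H1 is one of the three hydrogens on C1. Every bond in this molecule is a single bond. `O=[C:6]=[O:2]` is carbon dioxide, with C6 in the middle and a double bond to each oxygen. O2 is one of those two oxygens. The other oxygen has no label, and it keeps its double bond to C6 from start to finish.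

Now follow the atoms. C1 gives up H1 and takes on C6, and H1 travels to O2. The carbon that began in a methyl group is a methylene in `NC(N)C[CH2:1][C:6](=O)[OH:2]`, tied to C6. C6 now carries a carbon, a doubly bonded oxygen and O2, and O2 carries the former H1. That is a carboxylic acid group at the end of the chain, where the methyl group used to be. The chain has gone from three carbons to four. The two amino groups at the other end come through untouched, and so does the methylene next to them. What is new at the end is one carbon-carbon bond, one oxygen-hydrogen bond and an acid group, in one molecule where two stood at the start. At the transition state the reacting atoms C1, H1, O2 and C6 form a ring of four atoms, and each side of that ring is one of the four bonds that change.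

`C[CH:12]=[CH2:9]` is propene, a methyl group on a carbon-carbon double bond. C12 is the inner carbon of that double bond, with the methyl group and one hydrogen on it, and C9 is the end carbon, with two hydrogens. `ON[O:10][CH3:8]` is a short open chain with a methyl group at one end, and C8 is the carbon of that methyl group. C8 sits on O10, O10 sits on a nitrogen that bears one hydrogen, and the nitrogen sits on a hydroxyl group.

Following the atoms again, C8 lets go of O10 and takes on C12, and O10 takes on C9. The methyl group has moved across from oxygen to carbon, with its three hydrogens still on it. In `C[CH:12]([CH2:9][O:10]NO)[CH3:8]` C12 carries two methyl groups, one of them C8, plus C9 and one hydrogen. C9 is a methylene tied to O10. The four carbons now make one branched skeleton, and the nitrogen with its hydrogen and the hydroxyl group come through untouched, still strung on O10. What is new at the end is one carbon-carbon bond and one new carbon-oxygen bond on the former alkene end. At the transition state the reacting atoms C12, C9, O10 and C8 form a ring of four atoms, and again each side of that ring is one of the four bonds that change.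

Laid side by side, in the first reaction a hydrogen is among the atoms whose bonds form or break, in the second reaction none is; both start from two molecules and end as one; the two are paired because their electronic barriers lie within 5.0 kcal/mol, their heavy atoms within three, they share no molecule and are not of one class.

The two drawings show one kind of move. In each, a single bond of one molecule adds across a double bond of the other, with one end of the broken bond going to each end of the double bond. In each, a new carbon-carbon bond appears, and the bonds at nitrogen stay as drawn. All the molecules in both drawings are open chains, and they carry no formal charges. The differences are plain too. The double bond that opens is carbon-oxygen in the first reaction and carbon-carbon in the second. The single bond that breaks is carbon-hydrogen in the first and carbon-oxygen in the second. What moves across is a lone hydrogen in the first and a methyl group in the second. The first product still has a double bond, in its acid group, and the second product has single bonds throughout. The nitrogens sit differently as well: two amino groups on one carbon in the first reaction, one nitrogen between two oxygens in the second.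

The level is ωB97M-V/def2-TZVP on geometries from B3LYP-D3(BJ)/def2-SVP in the gas phase throughout; each barrier is counted from the separated molecules. Zero-point and thermal terms come from a frequency calculation at B3LYP-D3(BJ)/def2-SVP, at 298.15 K.

The barrier of the first reaction, kind by kind, in kcal/mol: 77.4 (electronic energy), 75.0 (with zero-point energy), 74.4 (enthalpy), 84.7 (free energy, harmonic, 1 atm), 83.3 (free energy, low modes after Grimme, 1 M).

The barrier of the second reaction, kind by kind, in kcal/mol: 79.4 (electronic energy), 78.2 (with zero-point energy), 78.1 (enthalpy), 89.2 (free energy, harmonic, 1 atm), 87.8 (free energy, low modes after Grimme, 1 M).

Each drawing has two molecules on the left and one on the right. Moving the standard state from 1 atm to 1 M lowers both free-energy barriers by 1.9 kcal/mol at 298.15 K (RT ln 24.46): in each reaction two molecules become one saddle point. The low modes' treatment after Grimme moves the first reaction's barrier by +0.5 and the second's by +0.5 kcal/mol in the last step, apart from the standard state.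

The second reaction's barrier is the higher in both: by 2.0 kcal/mol in electronic energy and by 4.5 kcal/mol in free energy (low modes after Grimme, 1 M), a gap wider by 2.5 kcal/mol. Zero-point energy gives -1.2, the step to enthalpy -0.5, the step to free energy -0.8 and the last step 0.0 kcal/mol to the first reaction's barrier less the second's: in sum -2.5 kcal/mol, from -2.0 kcal/mol in electronic energy to -4.5 kcal/mol in free energy (low modes after Grimme, 1 M); a plus raises the first reaction's barrier against the second's. Of the four steps zero-point energy moves the gap most; in 57 of every 100 pairs of this kind (a hydrogen at the changing bonds in one reaction alone; both from two molecules to one) drawn as this one is, computed alike, in which one step leads at all, the same step leads. Zero-point energy shifts the first reaction's barrier by -2.4 and the second reaction's by -1.2 kcal/mol; 1.2 kcal/mol lies between the two steps, and the lower one is the first reaction's.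

C1-H1 sits at the methyl end of the chain, at the other end from the carbon with the two amino groups. Above 2,500 cm-1 the first reaction has ten modes in the two separate molecules and nine at the saddle point, the second eleven and eleven; in both the first count equals the number of bonds to hydrogen atoms; in the first reaction one bond to hydrogen breaks, C1-H1, and one such mode is missing at the saddle point; in the second reaction none breaks and none is missing.

Bonds to hydrogen sit all over both drawings, on the amino groups and the chain in the first reaction, and on the propene carbons, the methyl group, the nitrogen and the hydroxyl group in the second. Beside the stretches of those bonds stands everything else: the modes above 2,500 cm-1 move the first reaction's barrier by -4.6 and the second's by +0.6 kcal/mol: the first reaction's part is the lower by 5.2 kcal/mol; all other modes together move the first's by +2.2 and the second's by -1.8 kcal/mol.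

Our own pair carries its one reacting hydrogen in the first reaction, and as in 67 of 100 pairs of this kind, the reaction with a hydrogen among the atoms whose bonds form or break has the lower zero-point step; this share is counted over all pairs of the kind, and asks only which zero-point step is the lower. The modes above 2,500 cm-1 are the stretches of the bonds to hydrogen; in the first reaction the hydrogen whose bond breaks has no such stretch at the saddle point, and that stretch's zero-point energy comes off the barrier; all other modes together take back 4.0 kcal/mol of the 5.2 kcal/mol that the modes above 2,500 cm-1 put between the two zero-point steps.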